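`Brc1ccc([C:4]2=[CH:5][CH:7]=[CH:1][CH2:8][S:2]2)cc1`

The reactant is a six-membered ring with one sulfur atom. A bromophenyl group stands on C4, which is bonded to S2 and doubly bonded to C5. The second ring neighbour of S2 is C8, the saturated methylene carbon, and C8 is joined to C1. C1 carries a double bond to C7, and C7 is singly bonded to C5. As drawn, the reaction is `Brc1ccc([C:4]2=[CH:5][CH:7]=[CH:1][CH2:8][S:2]2)cc1>>Brc1ccc([C:4](/[CH:5]=[CH:7]\[CH:1]=[CH2:8])=[S:2])cc1`. As drawn, from left to right, this step is a six-electron ring opening of a 2H-thiopyran, in which the bond from sulfur to the saturated ring carbon breaks, to an open-chain thiocarbonyl compound with a cis middle double bond.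

Read from the drawing, S2-C8 breaks, S2-C4 rises to a double bond, and C8-C1 rises to a double bond. C7-C5 rises to a double bond as well, while C1-C7 and C5-C4 each drop to a single bond.

The forecaster reasoned that the ring would trade a carbon-sulfur single bond and a carbon-carbon pi bond for a carbon-sulfur pi bond and a new carbon-carbon pi bond. It reasoned that a carbon-sulfur pi bond would be weak relative to the sigma bond it replaces, so that opening should cost energy. The forecaster expected conjugation of the bromophenyl group to recover part of that loss. The open-chain product was expected to lie above the ring. For the climb, the forecaster reasoned that the weak carbon-sulfur bond would stretch readily. The forecaster assumed that the barrier would have to exceed the reaction energy by an intrinsic cost of reorganising the pi system.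

Unless the sentence names something else, read every energy as electronic energy at ωB97M-V/def2-TZVP on geometries from B3LYP-D3(BJ)/def2-SVP in the gas phase and every barrier as measured from the reactant at its lowest located minimum. The ring opening faces a 33.1 kcal/mol barrier in electronic energy above the reactant at its lowest located minimum at ωB97M-V/def2-TZVP//B3LYP-D3(BJ)/def2-SVP in the gas phase. The blind forecast of 27.0 kcal/mol for the barrier in electronic energy above the reactant at its lowest located minimum at ωB97M-V/def2-TZVP//B3LYP-D3(BJ)/def2-SVP in the gas phase came out 6.1 kcal/mol too low.

The same saddle point can be quoted in other kinds of energy. Zero-point energy comes in next, and the step shows a 31.8 kcal/mol barrier in electronic energy with zero-point energy above the reactant at its lowest located minimum at ωB97M-V/def2-TZVP//B3LYP-D3(BJ)/def2-SVP in the gas phase. Enthalpy is the following kind, with a 31.8 kcal/mol barrier in enthalpy above the reactant at its lowest located minimum at ωB97M-V/def2-TZVP//B3LYP-D3(BJ)/def2-SVP in the gas phase. Free energy then brings a 31.9 kcal/mol barrier in free energy (harmonic, 1 atm) above the reactant at its lowest located minimum at ωB97M-V/def2-TZVP//B3LYP-D3(BJ)/def2-SVP in the gas phase. A different treatment of the low modes gives a 31.9 kcal/mol barrier in free energy (low modes after Grimme, 1 atm) above the reactant at its lowest located minimum at ωB97M-V/def2-TZVP//B3LYP-D3(BJ)/def2-SVP in the gas phase.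

The standard state of a free energy names the reference concentration at which every species is counted, given either as a pressure of gas or as a molarity of dissolved substance. The molar standard state gives a 31.9 kcal/mol barrier in free energy (harmonic, 1 M) above the reactant at its lowest located minimum at ωB97M-V/def2-TZVP//B3LYP-D3(BJ)/def2-SVP in the gas phase. With both changes in place, the step shows a 31.9 kcal/mol barrier in free energy (low modes after Grimme, 1 M) above the reactant at its lowest located minimum at ωB97M-V/def2-TZVP//B3LYP-D3(BJ)/def2-SVP in the gas phase.

That leaves the open-chain product at the end of the step. The path has a reaction energy of 24.6 kcal/mol in electronic energy between the minima at the two ends of the path at ωB97M-V/def2-TZVP//B3LYP-D3(BJ)/def2-SVP in the gas phase. The same path has a reaction energy of 19.5 kcal/mol in electronic energy between the minima at the two ends of the path at B3LYP-D3(BJ)/def2-SVP in the gas phase. The step has a reaction energy of 19.3 kcal/mol in electronic energy between the reactant and the product, each at its lowest located minimum at ωB97M-V/def2-TZVP//B3LYP-D3(BJ)/def2-SVP in the gas phase. The blind forecast of 13.0 kcal/mol for the reaction energy in electronic energy between the reactant and the product, each at its lowest located minimum at ωB97M-V/def2-TZVP//B3LYP-D3(BJ)/def2-SVP in the gas phase came out 6.3 kcal/mol too low.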